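`C[C:1](C)([CH2:9]CC#N)[N+:5](C)(C)[O-:3]`

Two methyl groups sit on C1, and C1 also carries N5, which holds two methyl groups of its own plus O3. Next to C1 stands C9, a methylene carbon with H9 on it and a cyanomethyl arm. The step as drawn: `C[C:1](C)([CH2:9]CC#N)[N+:5](C)(C)[O-:3]>>C[C:1](C)=[CH:9]CC#N.C[N:5](C)[OH:3]`. As drawn, from left to right, this step is a Cope elimination.

The reactant is an amine oxide, formally positive at N5, formally negative at O3 and neutral overall. In it, O3 and H9 are linked through N5, C1 and C9. One bond forms, H9-O3, and two break, H9-C9 and C1-N5. H9 passes from C9 to O3. N5 leaves C1 and takes O3 with it. The C9-C1 bond rises to a double bond. Two molecules result. One is `C[C:1](C)=[CH:9]CC#N`, an alkene nitrile with one hydrogen on C9 beside the cyanomethyl arm. The other is `C[N:5](C)[OH:3]`, a hydroxylamine with N5 and O3 both formally neutral.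

The level is B3LYP-D3(BJ)/def2-SVP throughout, and the kind of energy is electronic; each barrier stands above the reactant at its lowest located minimum; no structure was relaxed in a solvent model: each such model acts on the gas-phase geometries as they are. From the gas phase to a conductor-like polarizable continuum model of acetonitrile this step's barrier goes from 15.5 kcal/mol to 19.7 kcal/mol: a change of +4.2 kcal/mol. Among the steps counted for the class, 86 in all, the shifts centre on a median of +4.5 kcal/mol, with eight of ten inside +2.5 kcal/mol to +5.6 kcal/mol; this step is one of the counted; it lies within that span. Should a further step of the class come up, the barrier in the gas phase plus 4.5 kcal/mol serves as the estimate of the one in the conductor-like model of acetonitrile, plus or minus 2.0 kcal/mol, the span's greatest distance from the median; what the margin covers is the shift's spread among the counted steps, not a model's error. Worked through for this step, 15.5 kcal/mol plus 4.5 kcal/mol equals 20.0 kcal/mol, while the conductor-like model of acetonitrile gives 19.7 kcal/mol; the two lie 0.3 kcal/mol apart, inside the margin; had nothing been added, 4.2 kcal/mol would lie between the two. With the geometries unchanged, a better level, ωB97M-V/def2-TZVP, gives this step a gas-phase barrier of 25.7 kcal/mol.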